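Reacting atoms as drawn, one molecule at a time. `Br[C:3]#[N+:5][O-:6]` is bromonitrile oxide, an open chain of three heavy atoms, C3, N5 and O6, with a bromine on the C3 end. C3 carries the bromine and no hydrogen. N5 carries a formal plus charge and O6 a formal minus charge. The other molecule, `CC/[CH:9]=[CH:8]/C=O`, is an (E) enal with five carbons, and its alkene carbons are C8 and C9. C8 carries the formyl group and one hydrogen. C9 carries an ethyl group and one hydrogen, so C8 is the alpha carbon of the enal and C9 the beta carbon. The bromine, the formyl group and the ethyl group each sit directly on a reacting carbon.

Now what happens at these atoms, all in one step. At one end of the chain, C3-C8 forms, joining the bromine-bearing carbon to the formyl-bearing carbon. At the other end, O6-C9 forms, joining the oxygen to the ethyl-bearing carbon. C3-N5 drops from a triple to a double bond, and C8-C9 drops to a single bond.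

The product, `CC[C@@H:9]1[O:6][N:5]=[C:3](Br)[C@H:8]1C=O`, holds a five-membered ring and no formal charges. Going round the ring: O6, N5, C3, C8, C9, and back to O6. The bromine stays on C3, the one ring carbon with no hydrogen. The formyl group stays on C8, next to C3. The ethyl group stays on C9, next to the ring oxygen. C8 and C9 each keep their hydrogen, and both are drawn as stereocentres.

For this reaction's class there is a card, counted over 40 reactions that we computed ourselves; as drawn, each is a 1,3-dipolar cycloaddition of a nitrile oxide to an alkene, and each has a path that joins its two ends; all of them pair a nitrile oxide with an (E)-1,2-disubstituted alkene, come from parent structures in which the group on the nitrile oxide's carbon and the (E) group on the beta carbon of the enal are varied, and have 9 to 11 non-hydrogen atoms in all. Energies are electronic energies at ωB97M-V/def2-TZVP//B3LYP-D3(BJ)/def2-SVP in the gas phase; a barrier counts from the separated molecules. The card's barriers have a median of 11.9 kcal/mol; eight of ten lie between 8.7 kcal/mol and 16.8 kcal/mol. How far such an estimate carries, the members show: left out in turn and given the median of the others, they are missed by 2.6 kcal/mol on the mean; for 45% of them the estimate lies within two kcal/mol. This reaction's own estimate, made without it, is 11.9 kcal/mol. The calculation gives a barrier of 8.9 kcal/mol. Among the card's barriers this one lies inside the span that holds eight of ten. The estimate is 3.0 kcal/mol too high; this miss is about as large as the card's mean error, 2.6 kcal/mol. At the saddle point, C3-C8: between 2.07 Å and 2.26 Å in eight of ten of the card's reactions, 2.17 Å by the card's estimate, 2.28 Å in the calculation; O6-C9: between 2.21 Å and 2.47 Å in eight of ten of the card's reactions, 2.35 Å by the card's estimate, 2.28 Å in the calculation. Judged by how far the bond changes have come, the transition state is early.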